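The step as drawn is `C[C@@:1]1(CC#N)[CH:8]=[CH:7][C:9]1=O>>C/[C:1](CC#N)=[CH:8]/[CH:7]=[C:9]=O`. On the left, C1 carries a methyl group and a methylene that bears the cyano group. In the ring, C1 is bonded to the alkene carbon C8 and to C9, the carbonyl carbon. C7 and C8 each hold one hydrogen and share the ring's double bond, and the four carbons C1, C8, C7 and C9 make up a four-membered ring.

As drawn, from left to right, this step is an electrocyclic ring opening of a cyclobutenone to a vinylketene.

Across the arrow, C9-C1 breaks and the ring is gone. C7-C8 drops to a single bond, while C8-C1 and C9-C7 each rise to a double bond. The methyl group and the methylene stay on C1, and C9 keeps its oxygen.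

Two things are open. How high is the barrier to this change? And which number deserves that name, given that one saddle point can be counted in several kinds of energy?

For all that comes next, unless something else is named, barriers are counted from the reactant at its lowest located minimum and given in electronic energy, in the gas phase, at ωB97M-V/def2-TZVP//B3LYP-D3(BJ)/def2-SVP. The starting figure is a 31.8 kcal/mol barrier at ωB97M-V/def2-TZVP//B3LYP-D3(BJ)/def2-SVP in the gas phase, in electronic energy, above the reactant at its lowest located minimum. What does zero-point energy do to it? Included, the step shows a 29.9 kcal/mol barrier at ωB97M-V/def2-TZVP//B3LYP-D3(BJ)/def2-SVP in the gas phase, in electronic energy with zero-point energy, above the reactant at its lowest located minimum. Seen as a shift, at B3LYP-D3(BJ)/def2-SVP in the gas phase, electronic energy with zero-point energy in place of electronic energy lowers the barrier, counted from the reactant at its lowest located minimum, by 1.9 kcal/mol.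

The enthalpy of activation is the enthalpy difference between the saddle point and the reactant, which adds the thermal energy of the vibrations, rotations and translations to the zero-point-corrected electronic energy. In enthalpy the step stands at a 30.0 kcal/mol barrier at ωB97M-V/def2-TZVP//B3LYP-D3(BJ)/def2-SVP in the gas phase, in enthalpy, above the reactant at its lowest located minimum. Put as a shift, at B3LYP-D3(BJ)/def2-SVP in the gas phase, enthalpy in place of electronic energy lowers the barrier, counted from the reactant at its lowest located minimum, by 1.8 kcal/mol.

Free energy is the next kind. Treating all modes as harmonic, the calculation arrives at a 29.6 kcal/mol barrier at ωB97M-V/def2-TZVP//B3LYP-D3(BJ)/def2-SVP in the gas phase, in free energy (harmonic, 1 atm), above the reactant at its lowest located minimum. As a shift, at B3LYP-D3(BJ)/def2-SVP in the gas phase, free energy (harmonic, 1 atm) in place of electronic energy lowers the barrier, counted from the reactant at its lowest located minimum, by 2.2 kcal/mol. The treatment of low modes comes next: with the scheme after Grimme, the step shows a 29.6 kcal/mol barrier at ωB97M-V/def2-TZVP//B3LYP-D3(BJ)/def2-SVP in the gas phase, in free energy (low modes after Grimme, 1 atm), above the reactant at its lowest located minimum.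

Last stands the standard state. Harmonic modes in the other standard state give a 29.6 kcal/mol barrier at ωB97M-V/def2-TZVP//B3LYP-D3(BJ)/def2-SVP in the gas phase, in free energy (harmonic, 1 M), above the reactant at its lowest located minimum. Low modes after Grimme in that standard state give a 29.6 kcal/mol barrier at ωB97M-V/def2-TZVP//B3LYP-D3(BJ)/def2-SVP in the gas phase, in free energy (low modes after Grimme, 1 M), above the reactant at its lowest located minimum.

Where does the step lead? The step has a reaction energy of -5.5 kcal/mol at B3LYP-D3(BJ)/def2-SVP in the gas phase, in electronic energy, between the minima at the two ends of the path. It also has a reaction energy of -2.0 kcal/mol at ωB97M-V/def2-TZVP//B3LYP-D3(BJ)/def2-SVP in the gas phase, in electronic energy, between the minima at the two ends of the path.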